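`CC(=O)[N-:9][N+:6](C)=[CH2:1].C=CC[CH:2]=[CH2:4]`

Which bonds have to be made and broken among C1, C2, C4, N6 and N9 in `CC(=O)[N-:9][N+:6](C)=[CH2:1].C=CC[CH:2]=[CH2:4]>>C=CC[C@H:2]1[CH2:1][N:6](C)[N:9](C(C)=O)[CH2:4]1`?

The step drawn here, read from left to right, is a 1,3-dipolar cycloaddition of an azomethine imine to an alkene.

Two bonds form: C1-C2 and N9-C4. Nothing breaks outright. C1-N6 drops to a single bond, and C2-C4 drops to a single bond.

What does the azomethine imine bring to these changes? Its reacting atoms are the chain C1, N6, N9. C1 is a methylene end with two hydrogens, doubly bonded to N6. N6 carries a methyl group and the formal positive charge. N9 is singly bonded to N6, carries the formal negative charge, and bears an acetyl group and no hydrogen.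

What does the other molecule bring? It is a chain of five carbons with a double bond at each end and a methylene group between the two double bonds. C2 and C4 are the carbons of one of those double bonds. C4 is a terminal methylene with two hydrogens; C2 bears one hydrogen and an allyl group, which holds the second double bond.

Which end meets which? C1 bonds to C2, the carbon with the allyl group, and N9 bonds to C4, the terminal methylene.

What is new in the product `C=CC[C@H:2]1[CH2:1][N:6](C)[N:9](C(C)=O)[CH2:4]1`? It holds a five-membered ring of three carbons and two adjacent nitrogens. C2 is now a stereocentre bearing the allyl group and one hydrogen, C1 and C4 are ring methylene groups, and both nitrogens are neutral, N6 with its methyl group and N9 with its acetyl group.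

The geometries come from B3LYP-D3(BJ)/def2-SVP; the barriers, electronic energies in the gas phase, count from the separated molecules.

7.8 kcal/mol at B3LYP-D3(BJ)/def2-SVP, 11.7 kcal/mol at B3LYP-D3(BJ)/def2-TZVP: this step's barrier moves by +3.9 kcal/mol between the two.

Of its class 97 steps are computed alike: for them that move has a median of +4.2 kcal/mol, and eight of ten lie between +3.5 kcal/mol and +5.0 kcal/mol: this step lies inside that span.

The barrier at B3LYP-D3(BJ)/def2-SVP with the class's median added came within 0.8 kcal/mol of the barrier at B3LYP-D3(BJ)/def2-TZVP in eight of ten or more of these steps: allow for as much on a next step of the class.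

For this step too the sum came within the allowance: 12.0 kcal/mol, 0.3 kcal/mol from its barrier at B3LYP-D3(BJ)/def2-TZVP; without the median added the miss is 3.9 kcal/mol; this step is one of the 97 steps counted.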